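Start with what the forecaster could see, and put yourself in that seat. It had the structures, the list of bonds that change, the level of theory, the medium and the question, and it had no number from the calculation. Here is the reaction as drawn: `[CH:6]#[CH:7].CC(C)O[BH:2]OC(C)C>>CC(C)O[B:2](OC(C)C)[CH:6]=[CH2:7]`. The step drawn here, read from left to right, is a hydroboration of an alkyne by a free monomeric borane, boron and hydrogen adding to one side over four centres. Partner A is `[CH:6]#[CH:7]`, which bears C6 and C7, and partner B is `CC(C)O[BH:2]OC(C)C`, which bears H2 and B2.

What can you read off the drawing alone? Partner A is two carbons joined by a triple bond, each carrying one hydrogen. Partner B has a boron, B2, that carries H2 and two isopropoxy groups, each attached through oxygen. Across the arrow, C6-B2 forms, C7-H2 forms and B2-H2 breaks. C6-C7 is drawn triple on the left and double on the right. So boron ends up on C6 and H2 ends up on C7, while both isopropoxy groups stay on boron.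

What would someone make of this with no computer at hand? The forecaster reasoned that the oxygen lone pairs would donate into the empty p orbital on boron. It argued that this donation would blunt the Lewis acidity of boron. The forecaster thought boron would have to give up part of that donation to accept electrons from the triple bond. The forecaster expected a barrier above that of simple borane addition for that reason, and it guessed a figure for the climb from the complex.

How would the bonds look at the top? The forecaster expected C6-B2 to stay stretched at the transition state relative to its length in the product. The forecaster guessed a length for C7-H2 as well, and it pictured that hydrogen transfer as unfinished at the saddle point. And the overall look? The forecaster reasoned that the transition state would lie between reactant and product with no strong bias toward either. It concluded that the saddle point would be central.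

Now let the calculation speak, one item at a time, and keep your eye on the direction of each miss or hit. Take the two partners on their own to begin with. Partner A offers the HOMO of partner A at -8.0 eV at B3LYP-D3(BJ)/def2-SVP and the LUMO of partner A at 1.0 eV at B3LYP-D3(BJ)/def2-SVP. Partner B offers the HOMO of partner B at -7.7 eV at B3LYP-D3(BJ)/def2-SVP and the LUMO of partner B at 1.1 eV at B3LYP-D3(BJ)/def2-SVP. Which pairing across the two molecules has the narrower gap? Pairing them both ways, the gap from the HOMO of partner A to the LUMO of partner B at B3LYP-D3(BJ)/def2-SVP, 9.0 eV, is larger than the gap from the HOMO of partner B to the LUMO of partner A at B3LYP-D3(BJ)/def2-SVP, 8.7 eV.

Next comes the height of the climb, so you need to know how it is counted. What follows is electronic energy at ωB97M-V/def2-TZVP on geometries from B3LYP-D3(BJ)/def2-SVP in the gas phase wherever nothing else is named, with each barrier counted from the complex of the two partners. How high is the top, then? With the saddle point and the minima on both sides kept as optimised at B3LYP-D3(BJ)/def2-SVP, the barrier in electronic energy above the complex of the two partners in the gas phase comes to 37.2 kcal/mol at B3LYP-D3(BJ)/def2-SVP, 41.9 kcal/mol at B3LYP/6-31G(d), 38.5 kcal/mol at M06-2X/def2-TZVP, 39.0 kcal/mol at ωB97X-D/def2-TZVP and 38.5 kcal/mol at ωB97M-V/def2-TZVP. The blind forecast of 24.0 kcal/mol for the barrier in electronic energy above the complex of the two partners at ωB97M-V/def2-TZVP//B3LYP-D3(BJ)/def2-SVP in the gas phase came out 14.5 kcal/mol too low.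

What lies beyond the top? Beyond the saddle point comes a reaction energy of -44.3 kcal/mol in electronic energy between the minima at the two ends of the path at ωB97M-V/def2-TZVP//B3LYP-D3(BJ)/def2-SVP in the gas phase. The path runs in one stage.

Now stand at the saddle point and look at the atoms, beginning with the new bond to boron. The optimised structure has C6-B2 at 1.80 Å at the transition state, on the way to C6-B2 at 1.57 Å at the product end of the path. The blind forecast of 1.90 Å for C6-B2 at the transition state came out 0.10 Å too long, which counts as a hit.

Turn to the hydrogen and its new carbon partner. Here the calculation has C7-H2 at 1.73 Å, on the way to C7-H2 at 1.10 Å at the product end of the path. The blind forecast of 1.50 Å for C7-H2 at the transition state came out 0.23 Å too short.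

And the bond that has to break? Its path starts from B2-H2 at 1.21 Å at the reactant end of the path and reaches B2-H2 at 1.27 Å at the transition state.

Lengths alone leave you comparing bonds of different kinds, so bring in a common measure. The charges are IAO charges and the bond orders are of Wiberg's kind, in the IAO basis, at B3LYP-D3(BJ)/def2-SVP. The saddle point carries a C6-B2 bond order of 0.53 at the transition state, a C7-H2 bond order of 0.18 and a B2-H2 bond order of 0.69. Beside these, the calculation has a C6-C7 bond order of 2.34.

How far has each bond come along its own road? C6-B2 has made 53% of its change in bond order. On the hydrogen's new bond, C7-H2 has made 19% of its change in bond order. On the breaking side, B2-H2 has made 27% of its change in bond order. On average the three forming and breaking bonds stand at 33% of their change in bond order. The calculation also assigns a synchronicity of 0.69 at the transition state. C6-B2 is further along than C7-H2 at the transition state, and at the transition state, B2-H2 is less advanced than C6-B2.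

Where does that leave the saddle point on the path? The blind forecast that the transition state would be central does not hold: the saddle point is early.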